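The bonds that have to be broken in `COc1ccccc1[C:1]1=[C:8](Cl)[C@@H:6]2CC[C@H:7]1[C:9]2=[O:3]>>COc1ccccc1[C:1]1=[CH:7]CC[CH:6]=[C:8]1Cl.[C-:9]#[O+:3]` are C6-C9 and C7-C9, the two links that tie the carbonyl carbon C9 to the carbon skeleton. The step drawn here, read from left to right, is a cheletropic loss of carbon monoxide from a cyclic ketone to a diene.

The ketone `COc1ccccc1[C:1]1=[C:8](Cl)[C@@H:6]2CC[C@H:7]1[C:9]2=[O:3]` is a bridged bicycle. Its six-membered carbocycle runs through C1, C8, C6, two methylene carbons and C7, and C9 spans that ring from C6 to C7 as a one-atom bridge, with O3 doubly bonded to it. Through the bridge, C1, C8, C6, C9 and C7 make up one five-membered ring, and C6, C9, C7 and the two methylene carbons make up a second. C8-C1 is the one carbon-carbon double bond of the bicycle.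

Between the two sides of the arrow, no pair of atoms that was unbonded becomes bonded. Each carbon-carbon bond of the diene `COc1ccccc1[C:1]1=[CH:7]CC[CH:6]=[C:8]1Cl` already stands in the ketone, and what differs is its order. C6-C8 rises to a double bond, C1-C7 rises to a double bond, and C8-C1 drops to a single bond. The six-membered ring stays intact, and the diene runs along C7, C1, C8 and C6. The departing fragment is `[C-:9]#[O+:3]`, carbon monoxide, made of C9 and O3: C9-O3 is drawn double in the ketone and triple in this small molecule.

The reacting atoms carry different groups. C1 bears a benzene ring that has a methoxy group on the carbon next to the point of attachment, and C8 bears a chlorine atom. C6 and C7 each bear one hydrogen and one methylene neighbour, and both are drawn as stereocentres in the ketone. In the diene they carry no stereo marking, and each keeps its hydrogen. The two bonds to C9 are unequal as drawn: C6 stands next to the chlorine-bearing C8, whereas C7 stands next to the aryl-bearing C1. The two substituted carbons, C1 and C8, form the inner pair of the diene, and C6 and C7 form its ends.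

Energies are electronic, at B3LYP-D3(BJ)/def2-SVP in the gas phase, counted from the minimum at the reactant end of the path; how far a bond has come means the share made of its change in Wiberg bond order between the path's two ends. This step's barrier is 36.1 kcal/mol and its reaction energy +9.3 kcal/mol. At the saddle point C6-C9 measures 2.17 Å (bond order 0.36) and C7-C9 measures 2.07 Å (bond order 0.41). There the two breaking bonds have come 58% of their way on the mean; in its class, 333 steps computed alike, the median is 58% and eight of ten lie between 56% and 60%: this step lies inside that span. Up to a reaction energy of +28.4 kcal/mol, their median, these steps make up the less uphill half, with saddle points at a median of 57%; the other half at 58%: within a point of each other: in this class the two halves do not part; this step is of the less uphill half. Three classes, computed alike and ordered by their median reaction energies, each with that median and, behind it, the median of how far the bonds have come at its saddle points: 258 steps of the kind a 1,3-dipolar cycloaddition of an azomethine ylide to an alkene: -43.0 kcal/mol, 27%; 97 steps of the kind a transfer of two hydrogens from an amine borane to a carbonyl group: -15.3 kcal/mol, 38%; this step's own class, 333 steps: +28.4 kcal/mol, 58%. A next step of this step's class has 2 points to allow for around the class's median: eight of ten or more of its steps keep within that.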